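`Br[C:8]#[N+:7][O-:4].Cc1cccc([C:1](C)=[O:3])c1`

We start at the five-atom ring in which the bonds change, C8, N7, O4, C1 and O3, and we write the step as drawn: `Br[C:8]#[N+:7][O-:4].Cc1cccc([C:1](C)=[O:3])c1>>Cc1cccc([C@@:1]2(C)[O:4][N:7]=[C:8](Br)[O:3]2)c1`. On the left, C8 carries bromine and is triply bonded to N7; N7 carries the positive charge and is joined to O4, which carries the negative one. In the partner, C1 carries a methyl group and an aryl ring that has a methyl group of its own, and C1 is double-bonded to O3. As drawn, from left to right, this step is a 1,3-dipolar cycloaddition of a nitrile oxide to a carbonyl group. Two bonds form, C8-O3 and O4-C1. O3-C1 drops to a single bond, and in the product C8 and N7 are joined by a double bond.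

How high is the saddle point on this path? And how far does that answer move when we change what we count?

We need a convention before any energy: the level is ωB97M-V/def2-TZVP//B3LYP-D3(BJ)/def2-SVP in the gas phase, the energies are given in electronic energy and a barrier is counted from the separated molecules, unless something else is named. For this saddle point, the calculation gives a barrier of 12.8 kcal/mol at ωB97M-V/def2-TZVP//B3LYP-D3(BJ)/def2-SVP in the gas phase, in electronic energy, above the separated molecules.

Now we walk through the kinds of energy from there. Next comes a barrier of 13.1 kcal/mol at ωB97M-V/def2-TZVP//B3LYP-D3(BJ)/def2-SVP in the gas phase, in electronic energy with zero-point energy, above the separated molecules. Enthalpy then gives a barrier of 12.4 kcal/mol at ωB97M-V/def2-TZVP//B3LYP-D3(BJ)/def2-SVP in the gas phase, in enthalpy, above the separated molecules. Free energy comes next, with a barrier of 24.4 kcal/mol at ωB97M-V/def2-TZVP//B3LYP-D3(BJ)/def2-SVP in the gas phase, in free energy (harmonic, 1 atm), above the separated molecules. The low modes after Grimme give a barrier of 25.2 kcal/mol at ωB97M-V/def2-TZVP//B3LYP-D3(BJ)/def2-SVP in the gas phase, in free energy (low modes after Grimme, 1 atm), above the separated molecules. A standard state is the reference concentration, or pressure, at which each dissolved species is taken to stand when its free energy is quoted. Moving to the concentration reference gives a barrier of 22.5 kcal/mol at ωB97M-V/def2-TZVP//B3LYP-D3(BJ)/def2-SVP in the gas phase, in free energy (harmonic, 1 M), above the separated molecules. With the low modes after Grimme on that same reference, we reach a barrier of 23.3 kcal/mol at ωB97M-V/def2-TZVP//B3LYP-D3(BJ)/def2-SVP in the gas phase, in free energy (low modes after Grimme, 1 M), above the separated molecules.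

What do other levels make of the same structures? On the geometries optimised at B3LYP-D3(BJ)/def2-SVP, the saddle point's and those of the minima on both sides, the barrier in electronic energy above the separated molecules in the gas phase comes to 10.2 kcal/mol at B3LYP-D3(BJ)/def2-SVP, 11.9 kcal/mol at B3LYP-D3(BJ)/def2-TZVP, 16.9 kcal/mol at M06-2X/def2-TZVP, 11.1 kcal/mol at PBE0-D3(BJ)/def2-SVP and 12.8 kcal/mol at ωB97M-V/def2-TZVP. We can set each of these against the level of the geometries. Going through them in turn, with B3LYP-D3(BJ)/def2-SVP as the reference, B3LYP-D3(BJ)/def2-TZVP//B3LYP-D3(BJ)/def2-SVP gives a barrier, counted from the separated molecules, that is 1.7 kcal/mol higher, in electronic energy in the gas phase. Next, with B3LYP-D3(BJ)/def2-SVP as the reference, M06-2X/def2-TZVP//B3LYP-D3(BJ)/def2-SVP gives a barrier, counted from the separated molecules, that is 6.7 kcal/mol higher, in electronic energy in the gas phase. And for the third comparison, with B3LYP-D3(BJ)/def2-SVP as the reference, PBE0-D3(BJ)/def2-SVP//B3LYP-D3(BJ)/def2-SVP moves the barrier, counted from the separated molecules, by no more than 0.9 kcal/mol, in electronic energy in the gas phase: the two values count as about the same.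

Two media remain, each in two continuum models. Taking the first medium, at B3LYP-D3(BJ)/def2-SVP, in electronic energy, a conductor-like polarizable continuum model of toluene in place of the gas phase raises the barrier, counted from the separated molecules, by 1.5 kcal/mol. Beside it, at B3LYP-D3(BJ)/def2-SVP, in electronic energy, the SMD (solvation model based on density) continuum model of toluene in place of the gas phase raises the barrier, counted from the separated molecules, by 1.7 kcal/mol. Turning to the other medium, at B3LYP-D3(BJ)/def2-SVP, in electronic energy, a conductor-like polarizable continuum model of acetonitrile in place of the gas phase raises the barrier, counted from the separated molecules, by 2.8 kcal/mol. And with its second model, at B3LYP-D3(BJ)/def2-SVP, in electronic energy, the SMD (solvation model based on density) continuum model of acetonitrile in place of the gas phase raises the barrier, counted from the separated molecules, by 2.0 kcal/mol.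

Where does the step lead? The step has a reaction energy of -35.6 kcal/mol at ωB97M-V/def2-TZVP//B3LYP-D3(BJ)/def2-SVP in the gas phase, in electronic energy, between the minima at the two ends of the path. The path shows a reaction energy of -24.1 kcal/mol at B3LYP-D3(BJ)/def2-SVP in the gas phase, in electronic energy, between the minima at the two ends of the path.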